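What could the forecaster see? It had the structures and the list of changing bonds. It had no number from the calculation. I begin where it began, with the step as drawn: `c1ccc[nH:10][c:9]1=[O:7].CC(C)(C)O[C@:1](Oc1ccccc1)([N@@H+:8]1C[C@H](c2ccccc2)CCC12CCN(c1ncnc3[nH]cnc13)CC2)[O-:3]>>c1c(O[C@@:1](OC(C)(C)C)([N:8]2C[C@H](c3ccccc3)CCC32CCN(CC3)c2ncnc3c2nc[nH]3)[OH:3])cccc1.[OH:7][c:9]1[n:10]cccc1`.

I read the left side. The pyridone is a ring of six atoms. N10 carries H10 in that ring, and C9 carries O7 as a carbonyl oxygen. The substrate has C1 bonded to four atoms: a tert-butoxy oxygen, a phenoxy oxygen, O3 and N8. O3 bears a formal negative charge. N8 bears a formal positive charge and carries H8.

I read the right side. O3 now carries the former H10, and O7 now carries the former H8. Neither formal charge remains on the adduct. So O3-H10 and H8-O7 form, while N8-H8 and N10-H10 break. Two bonds form and two break.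

What happens here is a proton relay by way of 2-pyridone which converts a zwitterionic tetrahedral adduct into the neutral form.

Now I follow the forecaster. It judged the charge-separated reactant poorly supported in the gas phase. It expected the loss of both charges to release a great deal of energy. It expected the cost of converting the pyridone to offset only part of that. The forecaster concluded that the step should be strongly downhill. It expected an early transition state and a low barrier. The forecaster reasoned that the heavy atoms should need little reorganisation.

Then it turned to the two protons. The forecaster judged O3 a far stronger base than O7. It expected H10 to be roughly shared at the transition state and to lean towards O3. It expected N8-H8 to be only moderately stretched. The forecaster reasoned that the pull from O7 should add to that stretch.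

I turn to the calculation.

A neural network potential named OrbMol v2 provided the structures and energies.

The measure is gas-phase electronic energy, from the minimum at the start of the path; at the reactant end the molecules lie together as a single complex.

For the step as a whole I note a reaction energy that comes to 2.9 kcal/mol from start to end of the path, with the products still together as one complex. The forecast of a strongly downhill step did not hold at this level, where the step runs uphill from complex to complex.

For the saddle point the calculation yields a 7.4 kcal/mol barrier. The barrier counts from a single conformer and arrangement of the partners, and a lower one may exist.

The blind forecast of 2.5 kcal/mol for the barrier turned out 4.9 kcal/mol too low.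

Next I want the bonds themselves. Wiberg bond orders stem from GFN2-xTB.

The two forming bonds show an O3-H10 bond order of 0.68 at the transition state and an H8-O7 bond order of 0.35. The two breaking bonds show an N8-H8 bond order of 0.52 and an N10-H10 bond order of 0.17. Around C1 and C9 the calculation adds a C1-O3 bond order of 1.06, an N8-C1 bond order of 0.86 and an O7-C9 bond order of 1.30.

Now the distances, proton by proton. I take H10, which stands between N10 and O3. On the N10 side the optimised structure shows an N10-H10 distance of 1.04 Å at the reactant end, against N10-H10 measuring 1.56 Å in the transition state. On the O3 side I find O3-H10 at 1.00 Å at the product end of the path, against O3-H10 measuring 1.04 Å at the transition state.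

The forecast of 1.20 Å for O3-H10 turned out 0.16 Å too long.

I take H8 next, which stands between N8 and O7. On the O7 side I read H8-O7 measuring 1.00 Å at the product end of the path, against H8-O7 measuring 1.30 Å in the transition structure. On the N8 side the computed geometry has an N8-H8 distance of 1.04 Å in the path's first minimum, against N8-H8 measuring 1.21 Å at the saddle.

The forecast of 1.17 Å for N8-H8 came out 0.04 Å too short. The potential mimics ωB97M-V/def2-TZVPD. The energy of the saddle point was lowered by three tenths of a kcal/mol, to match DFT on related steps. The electronic energies include no zero-point energy, and a hydrogen moves in this step.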